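`N#CC[N:6]=[N+:2]=[N-:3].C[C:9]1=[CH:5]C1`

Five atoms, N6, N2, N3, C5 and C9, make up the ring of the reacting atoms at the saddle point of this step: `N#CC[N:6]=[N+:2]=[N-:3].C[C:9]1=[CH:5]C1>>C[C@:9]12C[C@H:5]1[N:3]=[N:2][N:6]2CC#N`.

As drawn, from left to right, this step is a 1,3-dipolar cycloaddition of an azide to an alkene.

Which molecule brings which atoms? The azide `N#CC[N:6]=[N+:2]=[N-:3]` brings the chain N6, N2, N3. N6 is the end that carries the substituent, N2 is the middle atom with the formal positive charge, and N3 is the terminal atom with the formal negative charge. The alkene `C[C:9]1=[CH:5]C1` brings C9 and C5, the two ends of its ring double bond.

What sits on the reacting atoms? N6 bears a cyanomethyl group: a methylene carbon, then the cyano group. N2 and N3 bear no substituent. C9 bears a methyl group, and C5 bears one hydrogen. C9 and C5 also share a methylene carbon, and these three carbons form a three-membered ring with the double bond inside it.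

Which new bonds join the two molecules? Two bonds form. N6-C9 forms between the substituted nitrogen and the carbon with the methyl group. N3-C5 forms between the terminal nitrogen and the carbon with the hydrogen.

What becomes of the bonds already present among the reacting atoms? C9-C5 drops to a single bond and remains a side of the three-membered ring. N6-N2 drops to a single bond. N2-N3 is drawn as a double bond in the azide and again in the product.

What does the product look like? The product `C[C@:9]12C[C@H:5]1[N:3]=[N:2][N:6]2CC#N` is one molecule with no formal charges. The chain N6, N2, N3 and the carbons C9 and C5 stand in a new ring, which shares C9-C5 with the three-membered ring. C9 carries N6, C5, the methyl group and the ring methylene carbon. C5 carries N3, C9, the hydrogen and the same methylene carbon. N6 carries N2, C9 and the cyanomethyl group.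

Which groups stay as drawn? The methyl group on C9, the hydrogen on C5 and the cyanomethyl group on N6 all remain in place, and the methylene carbon of the three-membered ring stays joined to C9 and C5.

A bond's progress is the share made of its change in Wiberg bond order from end to end of the path; the energies, electronic, in the gas phase, at B3LYP-D3(BJ)/def2-SVP, count from the complex of the two partners. This step's barrier is 13.6 kcal/mol and its reaction energy -48.6 kcal/mol. At the saddle point N6-C9 measures 2.31 Å (bond order 0.22) and N3-C5 measures 2.22 Å (bond order 0.28). There the two forming bonds have come 24% of their way on the mean; in its class, 434 steps computed alike, the median is 35% and eight of ten lie between 26% and 39%: this step lies under the lower end of that span. Up to a reaction energy of -21.0 kcal/mol, their median, these steps make up the more downhill half, with saddle points at a median of 34%; the other half at 37%: in this class the bonds have come less far at the saddle points of the more downhill steps; this step is of the more downhill half. Over 87 classes computed alike the classes' saddle points lie at a median of 27% in the most downhill third of the classes, by their median reaction energies (-107.9 kcal/mol to -31.5 kcal/mol), of 39% in the middle third and of 51% in the third at the uphill end (-9.5 kcal/mol to +39.7 kcal/mol); this step's class, at -21.0 kcal/mol, stands in the middle third; for related steps textbooks know this direction, the more downhill the earlier the saddle point, as the Hammond postulate. Within 9 points of the median of this step's class: there lie eight of ten or more of its steps, and so much a next step of the class has to allow for; less far the more downhill that next step is.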